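`C=CC[N+:9](=[CH2:6])[O-:3].COC[C:4]#[CH:8]`

Five atoms make up the ring in which the bonds change at the saddle point: O3, N9 and C6 from one molecule, C4 and C8 from the other. The first molecule is `C=CC[N+:9](=[CH2:6])[O-:3]`. Its nitrogen N9 carries an allyl group, a formal positive charge and a double bond to the methylene carbon C6, and its oxygen O3 carries the formal negative charge. The second molecule is the alkyne `COC[C:4]#[CH:8]`, where C4 bears the methoxymethyl group and C8 is the end with the hydrogen.

Reading across to the product `C=CC[N:9]1[CH2:6][C:4](COC)=[CH:8][O:3]1` tells what has to happen. C6-C4 forms, and O3-C8 forms, so the three atoms of one molecule and the two alkyne carbons are tied into a ring. C6-N9 drops to a single bond. The triple bond C4-C8 is drawn as a double bond in the product. The formal charges on N9 and O3 are gone, and the allyl and methoxymethyl groups come through untouched.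

For somebody who wants to use a computed barrier, the open questions are plain. How high is the climb to this saddle point? How strongly does the answer depend on the level chosen for the energy? The saddle point and the minima on both sides were optimised at B3LYP-D3(BJ)/def2-SVP, and every other level is a single point on those structures.

One convention is needed before any energy: what follows is electronic energy at B3LYP-D3(BJ)/def2-SVP in the gas phase wherever nothing else is named, with each barrier counted from the separated molecules. At the geometry's own level the step has a barrier in electronic energy above the separated molecules at B3LYP-D3(BJ)/def2-SVP in the gas phase that comes to 5.4 kcal/mol. The ring closure comes with a -52.8 kcal/mol reaction energy in electronic energy between the separate, relaxed molecules of the two sides at B3LYP-D3(BJ)/def2-SVP in the gas phase.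

Next, the same functional name with the other basis set. Here the step shows a barrier in electronic energy above the separated molecules at B3LYP-D3(BJ)/def2-TZVP//B3LYP-D3(BJ)/def2-SVP in the gas phase that comes to 10.6 kcal/mol. Against the geometry's own level, in electronic energy in the gas phase, the change from B3LYP-D3(BJ)/def2-SVP to B3LYP-D3(BJ)/def2-TZVP//B3LYP-D3(BJ)/def2-SVP raises the barrier, counted from the separated molecules, by 5.2 kcal/mol. On the product side stands a -45.3 kcal/mol reaction energy in electronic energy between the separate, relaxed molecules of the two sides at B3LYP-D3(BJ)/def2-TZVP//B3LYP-D3(BJ)/def2-SVP in the gas phase.

Then the second functional name, starting with the basis set of the geometry. The result is a barrier in electronic energy above the separated molecules at PBE0-D3(BJ)/def2-SVP//B3LYP-D3(BJ)/def2-SVP in the gas phase that comes to 3.9 kcal/mol. As for the shift, in electronic energy in the gas phase, the change from B3LYP-D3(BJ)/def2-SVP to PBE0-D3(BJ)/def2-SVP//B3LYP-D3(BJ)/def2-SVP lowers the barrier, counted from the separated molecules, by 1.5 kcal/mol. The product lies at a -60.6 kcal/mol reaction energy in electronic energy between the separate, relaxed molecules of the two sides at PBE0-D3(BJ)/def2-SVP//B3LYP-D3(BJ)/def2-SVP in the gas phase.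

One level remains. It yields a barrier in electronic energy above the separated molecules at PBE0-D3(BJ)/def2-TZVP//B3LYP-D3(BJ)/def2-SVP in the gas phase that comes to 8.4 kcal/mol, and it comes with a -54.8 kcal/mol reaction energy in electronic energy between the separate, relaxed molecules of the two sides at PBE0-D3(BJ)/def2-TZVP//B3LYP-D3(BJ)/def2-SVP in the gas phase. Set beside the starting value, in electronic energy in the gas phase, the change from B3LYP-D3(BJ)/def2-SVP to PBE0-D3(BJ)/def2-TZVP//B3LYP-D3(BJ)/def2-SVP raises the barrier, counted from the separated molecules, by 3.0 kcal/mol.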